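At the reactant end of the path stand the two partners of the step, drawn here as `C=C[N:5]=[N+:8]=[N-:2].c1cc([C:3]#[CH:4])co1>>C=C[n:5]1[n:8][n:2][cH:4][c:3]1-c1ccoc1`. The azide carries a vinyl group on N5 and runs as a chain of three nitrogen atoms, N5, N8 and N2, with a formal positive charge on N8 and a formal negative charge on N2. The alkyne joins C3 and C4 by a triple bond; C3 carries a furan ring and C4 carries a hydrogen. As drawn, from left to right, this step is a 1,3-dipolar cycloaddition of an azide to an alkyne.

Two bonds form, N5-C3 and N2-C4, and each joins an end of the azide chain to an alkyne carbon. The drawn product holds a five-membered ring of three nitrogen and two carbon atoms. In that ring N8 lies between N5 and N2, C3 is bonded to N5, and C4 is bonded to N2. The vinyl group remains on N5, the furan ring on C3 and the hydrogen on C4. The formal charges on N8 and N2 are absent from the drawn product. Neither the furan ring nor the vinyl group gains or loses a bond in the drawing.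

The drawing alone leaves the energies and distances along the path open. Throughout this discussion, unless something else is named, barriers are counted from the complex of the two partners and given in electronic energy, in the gas phase, at B3LYP-D3(BJ)/def2-SVP. In addition, by bond order is meant the Wiberg bond order in the IAO basis.

Where on the path does the transition state lie? 29% of the stretch of the path in which the bonds change lies before the transition state. At this place, the pairs to look at are N5 with C3 and N2 with C4. Once 29% of the stretch of the path in which the bonds change lies behind, the electronic energy at B3LYP-D3(BJ)/def2-SVP in the gas phase has come to 19.1 kcal/mol above the complex of the two partners; N5-C3 measures 2.28 Å (bond order 0.23), N2-C4 measures 2.09 Å (0.34).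

How far have the two forming bonds come at the transition state? The two forming bonds have made 22% of their change in bond order at the transition state, on average: by that measure (under 40% early, over 60% late) it is early; where it lies on the way, in per cent of the stretch, is another measure.

How high is the saddle point? The calculation assigns it a barrier of 19.1 kcal/mol at B3LYP-D3(BJ)/def2-SVP in the gas phase, in electronic energy, above the complex of the two partners. Beside it stands a barrier of 24.2 kcal/mol at ωB97M-V/def2-TZVP//B3LYP-D3(BJ)/def2-SVP in the gas phase, in electronic energy, above the complex of the two partners.

The path runs in one stage. How do N5-C3 and N2-C4 stand beyond the transition state? Once 75% of the stretch of the path in which the bonds change lies behind, the electronic energy at B3LYP-D3(BJ)/def2-SVP in the gas phase has come to 19.5 kcal/mol below the complex of the two partners; N5-C3 measures 1.83 Å (bond order 0.81), N2-C4 measures 1.48 Å (1.11). From the point at 75% of that stretch the energy has 45.5 kcal/mol yet to fall to the minimum at the product end of the path. The step as drawn carries a -65.0 kcal/mol reaction energy at B3LYP-D3(BJ)/def2-SVP in the gas phase, in electronic energy, between the minima at the two ends of the path.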